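`Clc1ccc([CH:3]=[N+:6]=[N-:8])cc1.COC[C:9]#[CH:5]`

The diazo carbon C3 carries one hydrogen and a chlorophenyl ring, with the chlorine para to C3. It is joined to N6, and N6 to the terminal N8. On the alkyne, C5 is the open end and bears a hydrogen, while C9 carries a methoxymethyl group. The reaction as drawn is `Clc1ccc([CH:3]=[N+:6]=[N-:8])cc1.COC[C:9]#[CH:5]>>COC[C:9]1=[CH:5][C@@H:3](c2ccc(Cl)cc2)[N:6]=[N:8]1`.

As drawn, from left to right, this step is a 1,3-dipolar cycloaddition of a diazo compound to an alkyne.

Two bonds form, C3-C5 and N8-C9, so the carbon with the methoxymethyl group ends up bonded to nitrogen, and the carbon with the chlorophenyl ring ends up bonded to the open end of the alkyne. C3-N6 drops to a single bond. The product ring as drawn contains C3, C5, C9, N8 and N6, with a carbon-carbon double bond between C5 and C9 and a nitrogen-nitrogen double bond between N6 and N8.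

Between these two ends lies a saddle point at which the reacting atoms form a ring of five atoms. That saddle point and the minima on both sides were optimised at B3LYP-D3(BJ)/def2-SVP, and each other level discussed here is a single point on those geometries. How high is the barrier at the level of the optimisation? What do the other levels give for the same structures, and how large is the difference at each?

The energies from here on share one convention: unless something else is named, barriers are counted from the separated molecules and given in electronic energy, in the gas phase, at B3LYP-D3(BJ)/def2-SVP. Starting from the level of the optimisation, the calculation gives a barrier of 11.4 kcal/mol above the separated molecules, in electronic energy at B3LYP-D3(BJ)/def2-SVP in the gas phase. One single point on those structures yields a barrier of 15.8 kcal/mol above the separated molecules, in electronic energy at B3LYP/6-31G(d)//B3LYP-D3(BJ)/def2-SVP in the gas phase. The other single point comes to a barrier of 14.5 kcal/mol above the separated molecules, in electronic energy at ωB97X-D/def2-SVP//B3LYP-D3(BJ)/def2-SVP in the gas phase.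

Now the two ends of the path, with the diazo compound and the alkyne on one side and the ring on the other. At the level of the optimisation, the step has a reaction energy of -50.5 kcal/mol between the separate, relaxed molecules of the two sides, in electronic energy at B3LYP-D3(BJ)/def2-SVP in the gas phase. A single point on the same minima yields a reaction energy of -48.6 kcal/mol between the separate, relaxed molecules of the two sides, in electronic energy at B3LYP/6-31G(d)//B3LYP-D3(BJ)/def2-SVP in the gas phase. The remaining single point comes to a reaction energy of -57.3 kcal/mol between the separate, relaxed molecules of the two sides, in electronic energy at ωB97X-D/def2-SVP//B3LYP-D3(BJ)/def2-SVP in the gas phase.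

What is set out here concerns these levels and this one saddle point. The barrier can also be stated as a shift against the geometry's own level, taken in the same sequence. Set against B3LYP-D3(BJ)/def2-SVP, B3LYP/6-31G(d)//B3LYP-D3(BJ)/def2-SVP raises the barrier, counted from the separated molecules, by 4.4 kcal/mol; both barriers are in electronic energy in the gas phase. In the same way, set against B3LYP-D3(BJ)/def2-SVP, ωB97X-D/def2-SVP//B3LYP-D3(BJ)/def2-SVP raises the barrier, counted from the separated molecules, by 3.1 kcal/mol; both barriers are in electronic energy in the gas phase.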